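Bonds to make and break, by label, in `C[C:6](/[CH:9]=[N:5]/c1cccc(C#N)c1)=[N+:4]=[N-:2]>>C[c:6]1[cH:9][n:5](-c2cccc(C#N)c2)[n:2][n:4]1`: N5-N2 is the one to make, and none is drawn as breaking. The step drawn here, read from left to right, is a ring closure of an alpha-diazoimine to a 1,2,3-triazole.

Note to self on the starting molecule: it is one open chain. C6 carries a methyl group and the diazo group, with N4 double-bonded both to C6 and to the terminal N2. Formal charges are plus on N4 and minus on N2. C6 is also bonded to C9, a carbon with one hydrogen, and C9 is double-bonded to the imine nitrogen N5. N5 carries a phenyl ring, and that ring has a cyano group meta to N5. The chain N2, N4, C6, C9, N5 is five atoms long, with the two ends of the new bond at its termini.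

In the product, N5-N2 closes a five-membered ring of these atoms, and the formal charges are gone. C9-C6 rises to a double bond, and N5-C9 and N4-C6 each drop to a single bond. N5 now has three single bonds: to C9, to N2 and to the phenyl ring.

In this class one molecule passes through the saddle point; its barriers here are measured from the minimum at the reactant end of the path, at B3LYP-D3(BJ)/def2-SVP, gas phase, on that level's own geometries and harmonic frequencies. The energy that vibrations keep at absolute zero, the zero-point energy, differs between starting point and saddle point: that difference is added to the electronic barrier. This step's barrier is 7.0 kcal/mol in electronic energy and 6.8 kcal/mol with zero-point energy: a correction of -0.2 kcal/mol. In the 38 steps counted for this class the median correction is -0.2 kcal/mol, four in five from -0.3 kcal/mol to -0.1 kcal/mol; this step's correction lies inside that range. The rule to carry over: electronic barrier less 0.2 kcal/mol gives the barrier with zero-point energy, within 0.1 kcal/mol for at least four in five counted steps. On this step the rule predicts 6.8 kcal/mol, the calculation finds 6.8 kcal/mol, 0.0 kcal/mol away, inside the margin.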